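`C/[N:6]=[C:2](\C(F)(F)F)[O:7][c:8]1ccccc1>>C[N:6]([C:2](C(F)(F)F)=[O:7])[c:8]1ccccc1`

`CCC/[C:2](=[N:6]\C)[O:7][c:8]1ccccc1>>CCC[C:2]([N:6](C)[c:8]1ccccc1)=[O:7]`

The two reactions drawn here belong to one class: read from left to right, each is a Chapman rearrangement.

The two structures differ at one position: C2 bears a trifluoromethyl group in the trifluoromethyl member and a propyl chain in the propyl member, and the remaining atoms are common to both. Each reactant is an imidate, in which C2 carries a double bond to N6, a single bond to O7 and the varied group. N6 bears a methyl group, and O7 bears a phenyl ring through its ring carbon C8. Both reactions change the same bonds. The phenyl ring migrates from O7 to N6: C8-N6 forms and C8-O7 breaks. In the drawn structures, O7-C2 rises to a double bond and C2-N6 drops to a single bond. The varied group thus stands on an atom that takes part in neither the bond that forms nor the bond that breaks. C2 is directly bonded to N6 and O7, the two atoms that exchange C8. Each product is a tertiary amide with C2 as its carbonyl carbon and with methyl and phenyl on N6: a trifluoroacetamide from the trifluoromethyl member and a butanamide from the propyl member.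

Two barriers that lie 1.0 kcal/mol or less apart count as too close to call; all barriers here are electronic energies in the gas phase; the energies at both levels rest on the geometries optimised at B3LYP-D3(BJ)/def2-SVP; the two barriers have the same kind of zero: the reactant at its lowest located minimum. The trifluoromethyl member comes to a barrier of 47.6 kcal/mol at M06-2X/def2-TZVP, the propyl member to one of 44.2 kcal/mol, a gap of 3.4 kcal/mol with the propyl member as the lower. The barriers at ωB97M-V/def2-TZVP are 43.6 kcal/mol for the trifluoromethyl member and 41.1 kcal/mol for the propyl member; the propyl member's is the lower by 2.5 kcal/mol. From M06-2X/def2-TZVP to ωB97M-V/def2-TZVP the trifluoromethyl member's barrier moves by -4.0 kcal/mol and the propyl member's by -3.1 kcal/mol; the gap, the propyl member's barrier less the trifluoromethyl member's, goes from -3.4 kcal/mol to -2.5 kcal/mol: a move of 0.9 kcal/mol. Among 178 counted pairs that 132 reactions of the class form, the sizes of the moves have these medians: 3.0 kcal/mol for a barrier, 0.3 kcal/mol for a gap; for eight of ten gaps the move is 0.5 kcal/mol or less; among the 97 pairs with a called gap at M06-2X/def2-TZVP the order is the same at ωB97M-V/def2-TZVP for 88, the other way round for none and too close to call for 9; this pair is among those counted. With a further pair of the class in view, the gap at ωB97M-V/def2-TZVP is usually found within 0.5 kcal/mol of the gap at M06-2X/def2-TZVP; against a gap's 0.3 kcal/mol, a barrier's own median move is 3.0 kcal/mol: twice as much or more; the 0.5 kcal/mol comes from the spread of the gaps' moves and says nothing of the error of either level. For this pair the gap's move is 0.9 kcal/mol: beyond the 0.5 kcal/mol that covers eight cases of ten; the order of the two holds, with the propyl member the lower at M06-2X/def2-TZVP as at ωB97M-V/def2-TZVP.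

How often such an estimate holds was counted on some computed cases of the class; for further cases it may hold less often.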